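I start with the two molecules as drawn. One is `C=C/[CH:2]=[N+:5](/C)[O-:4]`. C2 carries a vinyl group and is double-bonded to N5. N5 carries a methyl group and the formal plus charge. O4 sits on N5 and carries the formal minus charge. The other molecule is `C[C:6]#[C:3]c1ccccn1`. Its triple bond joins C6 to C3. C6 carries a methyl group, and C3 carries a pyridyl ring.

Now I look for the reacting ends. C2 and O4 are the two ends of the chain C2, N5, O4. C3 and C6 are the two ends of the triple bond. Each end of the chain must find one end of the triple bond, so there are two ways to pair them, and I write both down.

Path 2 is `C=C/[CH:2]=[N+:5](/C)[O-:4].C[C:6]#[C:3]c1ccccn1>>C=C[C@H:2]1[N:5](C)[O:4][C:6](C)=[C:3]1c1ccccn1`. Here C2-C3 forms and O4-C6 forms. The pyridyl carbon ends up bonded to C2, and the methyl carbon ends up bonded to O4.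

Path 1 is `C=C/[CH:2]=[N+:5](/C)[O-:4].C[C:6]#[C:3]c1ccccn1>>C=C[C@H:2]1[N:5](C)[O:4][C:3](c2ccccn2)=[C:6]1C`. Here C2-C6 forms and O4-C3 forms. The pairing is crossed: the pyridyl carbon ends up bonded to O4, and the methyl carbon ends up bonded to C2.

Both products hold a ring of five atoms. In both, C2-N5 drops to a single bond, and the old triple bond ends up as a ring double bond. C2 stays a ring carbon with its vinyl group, and N5 keeps its methyl group. The two paths differ in one thing only: which alkyne carbon goes to which end of the chain.

The forecaster mistook C2 for the nucleophilic end, which in a nitrone such as this is the oxygen. It reasoned that the pyridyl ring would withdraw electrons and polarize the triple bond. The forecaster thought that C6 would then be the better site for attack by C2. It expected that the ring in path 2 would be forced close to the vinyl and methyl groups. It expected that the ring in path 1 would meet only the small O4 and would gain some conjugation with the new double bond. The forecaster expected that path 1 would have the lower barrier, and it guessed a definite size for the gap.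

What follows is electronic energy at ωB97M-V/def2-TZVP on geometries from B3LYP-D3(BJ)/def2-SVP in the gas phase, with each barrier counted from the separated molecules, wherever nothing else is named. The blind forecast that path 1 would have the lower barrier does not hold: the barrier in electronic energy above the separated molecules at ωB97M-V/def2-TZVP//B3LYP-D3(BJ)/def2-SVP in the gas phase on path 1, 14.9 kcal/mol, is higher than that on path 2, 11.1 kcal/mol. The size of the gap comes next: the blind forecast of 2.0 kcal/mol for the gap by which path 1 would lie below the other, both barriers taken in electronic energy above the separated molecules at ωB97M-V/def2-TZVP//B3LYP-D3(BJ)/def2-SVP in the gas phase, came out 5.8 kcal/mol too large.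

I fix the outcome in plain terms. Path 2 is favoured over path 1, of the paths computed. Counted from the common zero of the separated molecules, the barrier in electronic energy above the separated molecules at ωB97M-V/def2-TZVP//B3LYP-D3(BJ)/def2-SVP in the gas phase of path 2 lies 3.8 kcal/mol below that of path 1.

I also want the far end of each path. The reaction energy in electronic energy between the separate, relaxed molecules of the two sides at ωB97M-V/def2-TZVP//B3LYP-D3(BJ)/def2-SVP in the gas phase on path 1, -46.4 kcal/mol, is higher than that on path 2, -49.2 kcal/mol.

Now I go back to the two transition states. In each, the reacting atoms form a ring of five atoms. By bond order is meant the Wiberg bond order in the IAO basis, by charge the IAO charge, at B3LYP-D3(BJ)/def2-SVP. The transition state is early in both paths. The two paths are about the same in the mean share of their change in bond order that the two forming bonds have made and the charge on C2, all at the transition state.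

I turn to what differs between them, and I begin with the balance of the two forming bonds. The synchronicity at the transition state of path 1, 1.00, is larger than that at the transition state of path 2, 0.87. Looking at the pair of new bonds on that path, O4-C3 and C2-C6 are about equally far along at the transition state of path 1.

Then I read the charges on the atoms of the forming ring. Path 1 shows O4 with a charge of -0.43 e at the transition state of path 1, C6 with a charge of -0.06 e and C3 with a charge of -0.01 e. Path 2 shows O4 with a charge of -0.41 e at the transition state of path 2, C3 with a charge of -0.12 e and C6 with a charge of 0.06 e.

I look at the pair of barriers once again: the barrier in electronic energy above the separated molecules at B3LYP-D3(BJ)/def2-SVP in the gas phase on path 1, 10.4 kcal/mol, is higher than that on path 2, 7.6 kcal/mol.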